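`CC(C)(c1cccc(Cl)c1)[S@@H+:3][SiH2-:7]`

The carbon bonded to S3 carries two methyl groups and a phenyl ring, and that ring has a chlorine meta to this carbon; the other neighbours of S3 are Si7 and H3, while Si7 bears two hydrogens beside S3. The step as drawn is `CC(C)(c1cccc(Cl)c1)[S@@H+:3][SiH2-:7]>>CC(C)(c1cccc(Cl)c1)[S:3][SiH3:7]`. The step drawn here, read from left to right, is a shift of a hydrogen from sulfur to silicon in the Lewis adduct of a silylene with a single thiol molecule, the second half of the insertion into the S-H bond, computed in the gas phase.

On the left stands `CC(C)([SH+:3][SiH2-:7])c1cccc(Cl)c1`, with three bonds at S3: to the carbon, to Si7 and to H3. S3 bears a formal positive charge. Si7 also has three bonds as drawn, one to S3 and two to its hydrogens, and it bears a formal negative charge, which puts the two opposite charges on adjacent atoms. On the right stands `CC(C)([S:3][SiH3:7])c1cccc(Cl)c1`, a neutral sulfide with no formal charge on any atom. Here S3 has two bonds, to the carbon and to Si7, and it holds no hydrogen. Si7 has four bonds, to S3, to the former H3 and to its two original hydrogens, and this makes a silyl group on sulfur. The new bond on the product side is Si7-H3, and the bond that is gone is S3-H3.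

A reaction energy is the difference between the reactant and the product, each at its lowest located minimum; electronic energies in the gas phase are used throughout; one set of geometries, optimised at B3LYP-D3(BJ)/def2-SVP, serves both levels. The reaction energy of this step is -42.9 kcal/mol at B3LYP-D3(BJ)/def2-SVP, -45.2 kcal/mol at ωB97M-V/def2-TZVP; that is a shift of -2.3 kcal/mol. Among the 141 steps counted for this class, the same change of level shifts the reaction energy by -1.7 kcal/mol in the median, by -2.5 kcal/mol to -0.9 kcal/mol in eight of ten; among those counted, this step lies inside that span. As to a further step of the class, the estimate of the reaction energy at ωB97M-V/def2-TZVP is the value at B3LYP-D3(BJ)/def2-SVP less 1.7 kcal/mol; 0.8 kcal/mol is the margin, that span's farthest reach from its median; the margin tells how well the one level can stand in for the other in this class, not how accurate either is. This step by the rule: -42.9 kcal/mol less 1.7 kcal/mol comes to -44.6 kcal/mol, against -45.2 kcal/mol at ωB97M-V/def2-TZVP, 0.6 kcal/mol away, inside the margin; without the median shift the two values lie 2.3 kcal/mol apart.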